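Let us begin with what is drawn on the board. One molecule is `[O-:5][N+:3]#[C:9]C(F)(F)F`. Its carbon, C9, carries the trifluoromethyl group and is joined to N3, and N3 carries O5; the drawing puts a formal positive charge on N3 and a formal negative charge on O5. The other molecule is `[CH2:4]=[C:1](C)CC`. Here C1 and C4 share the double bond. C4 is a bare methylene end with two hydrogens, while C1 has no hydrogen and carries a methyl group and an ethyl group.

Each molecule offers two ends, C9 and O5 on one side, C1 and C4 on the other. We can pair them in two ways, and each pairing closes a five-membered ring. The substituted carbon at carbon path is `FC(F)(F)[C:9]#[N+:3][O-:5].CC[C:1](C)=[CH2:4]>>CC[C@@:1]1(C)[C:9](C(F)(F)F)=[N:3][O:5][CH2:4]1`. There C9-C1 forms and O5-C4 forms, and we arrive at `CC[C@:1]1(C)[CH2:4][O:5][N:3]=[C:9]1C(F)(F)F`, where C1 is bonded to four carbons. The substituted carbon at oxygen path is `FC(F)(F)[C:9]#[N+:3][O-:5].CC[C:1](C)=[CH2:4]>>CC[C@@:1]1(C)[O:5][N:3]=[C:9](C(F)(F)F)[CH2:4]1`. There C9-C4 forms and O5-C1 forms, and we arrive at `CC[C@:1]1(C)[CH2:4][C:9](C(F)(F)F)=[N:3][O:5]1`, where C1 is bonded to three carbons and O5. On the one path C1-C4 drops to a single bond and N3-C9 drops from a triple to a double bond, and on the other they do the same. The atoms in the ring are the same five, and the whole fork lies in which end meets which.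

What might we have said from the drawing alone? The forecaster reasoned that the trifluoromethyl group would leave its molecule short of electrons. It expected the filled orbital of the alkene to meet the empty orbital of that molecule. The two alkyl groups on C1 should push electron density onto C4, where the filled orbital should have its larger lobe. The empty orbital should be largest on C9. Matching large lobe to large lobe would join C9 to C4 and O5 to C1. The forecaster also argued that joining C9 to C1 would pair the two atoms that carry groups, and that small O5 would suit C1. The forecaster expected that the substituted carbon at oxygen path would have the lower barrier. The forecaster also judged how wide the gap between the two barriers would be.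

Energies are given in electronic energy at ωB97M-V/def2-TZVP//B3LYP-D3(BJ)/def2-SVP in the gas phase, unless something else is named, and a barrier is counted from the separated molecules. On the ordering of the two paths, the blind forecast that the substituted carbon at oxygen path would have the lower barrier holds: the barrier in electronic energy above the separated molecules at ωB97M-V/def2-TZVP//B3LYP-D3(BJ)/def2-SVP in the gas phase on the substituted carbon at oxygen path, 10.2 kcal/mol, is lower than that on the substituted carbon at carbon path, 14.7 kcal/mol. The blind forecast of 4.5 kcal/mol for the gap by which the substituted carbon at oxygen path would lie below the other, both barriers taken in electronic energy above the separated molecules at ωB97M-V/def2-TZVP//B3LYP-D3(BJ)/def2-SVP in the gas phase, came out exactly right, which counts as a hit.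

Now we sketch the two saddle points, each with the reacting atoms in a ring of five atoms. By bond order is meant the Wiberg bond order in the IAO basis, at B3LYP-D3(BJ)/def2-SVP. Take the substituted carbon at carbon path. The optimised structure has C9-C1 at 2.26 Å and O5-C4 at 2.35 Å at the transition state of the substituted carbon at carbon path. Beside those lengths we write that the two forming bonds have made 26% of their change in bond order on average, and we add a synchronicity of 0.90 at the transition state of the substituted carbon at carbon path.

Then we move across the board to the other pairing. Here the optimised structure has C9-C4 at 2.22 Å and O5-C1 at 2.62 Å at the transition state of the substituted carbon at oxygen path. Underneath we note that the two forming bonds have made 21% of their change in bond order on average, and we add a synchronicity of 0.76 at the transition state of the substituted carbon at oxygen path.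

With both sketches up, we can return to the fork. The substituted carbon at oxygen path is favoured over the substituted carbon at carbon path, of the paths computed, and the barrier in electronic energy above the separated molecules at ωB97M-V/def2-TZVP//B3LYP-D3(BJ)/def2-SVP in the gas phase of the substituted carbon at oxygen path lies 4.5 kcal/mol below that of the substituted carbon at carbon path.

What can we say about the two transition states as a pair? We start with their place along the path: the transition state is early in both paths. How far have the forming bonds come, side by side? The mean share of their change in bond order that the two forming bonds have made at the transition state of the substituted carbon at carbon path, 26%, and that at the transition state of the substituted carbon at oxygen path, 21%, are about the same. And the synchronicity? The synchronicity at the transition state of the substituted carbon at carbon path, 0.90, is larger than that at the transition state of the substituted carbon at oxygen path, 0.76.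

Now we look to the far side of the fork, at the two rings. The reaction energy in electronic energy between the separate, relaxed molecules of the two sides at ωB97M-V/def2-TZVP//B3LYP-D3(BJ)/def2-SVP in the gas phase on the substituted carbon at oxygen path, -60.6 kcal/mol, is lower than that on the substituted carbon at carbon path, -55.2 kcal/mol.

One more comparison goes on the board. The barrier in electronic energy above the separated molecules at B3LYP-D3(BJ)/def2-SVP in the gas phase on the substituted carbon at carbon path, 9.2 kcal/mol, is higher than that on the substituted carbon at oxygen path, 5.2 kcal/mol.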